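The hydrogen member: `CS[C:7](=[S:5])[O:3][c:1]1ccccc1>>CS[C:7]([S:5][c:1]1ccccc1)=[O:3]`

The pentafluorophenyl member: `CS[C:7](=[S:5])[O:3][c:1]1ccc(-c2c(F)c(F)c(F)c(F)c2F)cc1>>CS[C:7]([S:5][c:1]1ccc(-c2c(F)c(F)c(F)c(F)c2F)cc1)=[O:3]`

Each of the two reactions drawn here, read from left to right, is a 1,3 shift of an aryl group from oxygen to sulfur in O-aryl thiono compounds.

Note to self: one substituent on the aryl ring is the whole difference between the two structures. In the hydrogen member, the ring carbon opposite C1 bears hydrogen; in the pentafluorophenyl member, that same carbon bears a pentafluorophenyl group. That group is a benzene ring with fluorine on five of its carbons, and its remaining carbon is bonded straight to the aryl ring. Position check: it stands on neither a reacting atom nor a neighbour of one, and two ring carbons lie between its point of attachment and C1 going either way round the ring.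

Now the molecules. Each reactant has a central carbon, C7, with three partners: a methylsulfanyl group, S5 through a double bond, and O3 through a single bond. O3 is bonded on to C1, a carbon of the aryl ring, and S5 carries nothing else.

The reacting atoms are the same in both members. C1-S5 forms and C1-O3 breaks, so the aryl ring moves from oxygen to sulfur. O3-C7 rises to a double bond and C7-S5 drops to a single bond. The methylsulfanyl group stays on C7.

Each product therefore has C7 double-bonded to O3 and singly bonded to both sulfur atoms, with the aryl ring on S5. For the hydrogen member that ring is a plain phenyl; for the pentafluorophenyl member it keeps its group opposite C1.

Each structure is optimised at B3LYP-D3(BJ)/def2-SVP, and the harmonic frequencies are computed on it at the same level; gaps of 1.0 kcal/mol or less are left uncalled; the zero of both barriers is the reactant at its lowest located minimum; the barriers are given at B3LYP-D3(BJ)/def2-SVP, in the gas phase, all of them; the free energies are for 298.15 K, each molecule taken as an ideal gas at 1 atm.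

In electronic energy the calculation gives 40.4 kcal/mol for the hydrogen member and 39.3 kcal/mol for the pentafluorophenyl member: the pentafluorophenyl member has the lower barrier, by 1.1 kcal/mol.

The barriers in free energy are 39.5 kcal/mol for the hydrogen member and 39.1 kcal/mol for the pentafluorophenyl member: the two lie 0.4 kcal/mol apart, too close to call.

Between electronic energy and free energy the two barriers move by -0.9 kcal/mol (the hydrogen member) and -0.2 kcal/mol (the pentafluorophenyl member); the pentafluorophenyl member's barrier less the hydrogen member's makes a gap of -1.1 kcal/mol before the change and of -0.4 kcal/mol after, a move of 0.7 kcal/mol.

For the 177 pairs counted in this class, which 162 reactions make up, 1.4 kcal/mol is the median size of a barrier's move and 0.3 kcal/mol that of a gap's; eight of ten gaps move by 0.6 kcal/mol or less; the order that is called in electronic energy, in 48 pairs, stands in free energy in 34, is turned round in none and is too close to call in 14; this pair is among those counted.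

As for a further pair of this class, carry the gap over from electronic energy to free energy unchanged and allow 0.6 kcal/mol, which covers eight cases of ten; the barriers themselves move at least twice as far: 1.4 kcal/mol in the median against 0.3 kcal/mol; none of these numbers says how accurate the harmonic treatment is.

The gap of this pair moves by 0.7 kcal/mol, which lies beyond the 0.6 kcal/mol that covers eight cases of ten; the pair's order, called in electronic energy, comes too close to call in free energy.

How often such an estimate holds was counted on some computed cases of the class; for further cases it may hold less often.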